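On the nitrone `C1CC1[N+:3](=[CH2:5])[O-:4]`, a cyclopropyl ring is bonded to N3, and N3 is also bonded to O4 and to the methylene end C5. As drawn, N3 bears a formal positive charge and O4 a formal negative one, and C5 carries two hydrogens and no other group. The alkene `CO/[CH:2]=[CH:6]/C#N` has a methoxy group on C2 and a cyano group on C6.

What has to be known at the outset is which atom meets which. There are two answers. One is `C1CC1[N+:3](=[CH2:5])[O-:4].CO/[CH:2]=[CH:6]/C#N>>CO[C@H:2]1[CH2:5][N:3](C2CC2)[O:4][C@@H:6]1C#N`, in which C5-C2 and O4-C6 form. The other is `C1CC1[N+:3](=[CH2:5])[O-:4].CO/[CH:2]=[CH:6]/C#N>>CO[C@@H:2]1[O:4][N:3](C2CC2)[CH2:5][C@H:6]1C#N`, in which C5-C6 and O4-C2 form. Either way, C5-N3 and C2-C6 drop to a single bond, and the product holds a ring of five atoms. Is the fork complete with that? Each pairing also goes by two names, endo and exo, taken from the cyano group. Four paths leave the same two molecules: the endo and exo cyano-bearing carbon at oxygen paths and the endo and exo cyano-bearing carbon at carbon paths. In all four, the reacting atoms form a ring of five atoms at the transition state.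

What should one expect from these drawings, with nothing computed? The forecaster reasoned that O4 would act as the nucleophilic end of the nitrone and C5 as its electrophilic end. It reasoned that the methoxy group would push into the double bond and the cyano group would pull from it, so C2 should be where a nucleophile adds. The forecaster expected that O4 at C2 with C5 at C6 would be the preferred pairing, and that the reverse pairing would lie clearly higher because it would fight the polarization of both partners. The forecaster thought that the slender cyano group could take the endo position at small cost, so endo should lie slightly below exo in that pairing. In the reverse pairing an endo cyano group would be pushed toward the cyclopropyl group on N3, so exo should be the lower of those two.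

The level is ωB97M-V/def2-TZVP//B3LYP-D3(BJ)/def2-SVP in the gas phase, the energies are given in electronic energy and a barrier is counted from the separated molecules, unless something else is named. For the four barriers themselves, the blind forecast that the barriers would rise in the order the endo cyano-bearing carbon at carbon path, the exo cyano-bearing carbon at carbon path, the exo cyano-bearing carbon at oxygen path and the endo cyano-bearing carbon at oxygen path holds: in rising order of the barrier in electronic energy above the separated molecules at ωB97M-V/def2-TZVP//B3LYP-D3(BJ)/def2-SVP in the gas phase: the endo cyano-bearing carbon at carbon path, 8.4 kcal/mol; the exo cyano-bearing carbon at carbon path, 11.2 kcal/mol; the exo cyano-bearing carbon at oxygen path, 18.0 kcal/mol; the endo cyano-bearing carbon at oxygen path, 20.3 kcal/mol.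

What has happened to the bonds at each of these transition states? The terms must be fixed before that can be asked: the charges are IAO charges and the bond orders are of Wiberg's kind, in the IAO basis, at B3LYP-D3(BJ)/def2-SVP. The transition state is central in all four paths. Do the two new bonds of a path keep pace with each other? Start with the pairing that bonds oxygen to the cyano-bearing carbon. C5-C2 has covered 60% of the way to its product bond order at the transition state of the endo cyano-bearing carbon at oxygen path, and O4-C6 has covered 27% of the way to its product bond order. At the transition state of the endo cyano-bearing carbon at oxygen path, O4-C6 is less advanced than C5-C2.

Now the pairing with the cyano-bearing carbon at carbon. C5-C6 has covered 42% of the way to its product bond order at the transition state of the endo cyano-bearing carbon at carbon path, and O4-C2 has covered 38% of the way to its product bond order. At the transition state of the endo cyano-bearing carbon at carbon path, C5-C6 and O4-C2 are about equally far along. C5-C6 has covered 41% of the way to its product bond order at the transition state of the exo cyano-bearing carbon at carbon path, and O4-C2 has covered 42% of the way to its product bond order. O4-C2 and C5-C6 are about equally far along at the transition state of the exo cyano-bearing carbon at carbon path. Back at oxygen, on the exo path, C5-C2 has covered 54% of the way to its product bond order at the transition state of the exo cyano-bearing carbon at oxygen path, and O4-C6 has covered 28% of the way to its product bond order. At the transition state of the exo cyano-bearing carbon at oxygen path, O4-C6 is less advanced than C5-C2.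

How wide is the gap between endo and exo at carbon? The endo cyano-bearing carbon at carbon path is favoured over the exo cyano-bearing carbon at carbon path, of the paths computed, and the barrier in electronic energy above the separated molecules at ωB97M-V/def2-TZVP//B3LYP-D3(BJ)/def2-SVP in the gas phase of the endo cyano-bearing carbon at carbon path lies 2.8 kcal/mol below that of the exo cyano-bearing carbon at carbon path. And between the pairings? The barrier in electronic energy above the separated molecules at ωB97M-V/def2-TZVP//B3LYP-D3(BJ)/def2-SVP in the gas phase of the endo cyano-bearing carbon at carbon path lies 9.6 kcal/mol below that of the exo cyano-bearing carbon at oxygen path. The barrier in electronic energy above the separated molecules at ωB97M-V/def2-TZVP//B3LYP-D3(BJ)/def2-SVP in the gas phase of the endo cyano-bearing carbon at oxygen path lies 11.9 kcal/mol above that of the endo cyano-bearing carbon at carbon path. The whole series spans a range of 11.9 kcal/mol between the lowest and the highest value of the barrier in electronic energy above the separated molecules at ωB97M-V/def2-TZVP//B3LYP-D3(BJ)/def2-SVP in the gas phase in the series.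

Where does the charge stand at these transition states? The two nitrone ends can be read side by side. In rising order of the charge on O4 at the transition state: the endo cyano-bearing carbon at carbon path, -0.47 e, and the exo cyano-bearing carbon at carbon path, -0.45 e, about the same; the exo cyano-bearing carbon at oxygen path, -0.41 e, and the endo cyano-bearing carbon at oxygen path, -0.40 e, about the same. In rising order of the charge on C5 at the transition state: the exo cyano-bearing carbon at oxygen path, -0.20 e, and the endo cyano-bearing carbon at oxygen path, -0.19 e, about the same; the endo cyano-bearing carbon at carbon path, -0.15 e, and the exo cyano-bearing carbon at carbon path, -0.15 e, about the same. The alkene carbons carry C2 with a charge of 0.08 e at the transition state of the endo cyano-bearing carbon at oxygen path and C6 with a charge of -0.23 e. Next come C6 with a charge of -0.27 e at the transition state of the endo cyano-bearing carbon at carbon path and C2 with a charge of 0.17 e. Then stand C6 with a charge of -0.27 e at the transition state of the exo cyano-bearing carbon at carbon path and C2 with a charge of 0.17 e. Last come C2 with a charge of 0.08 e at the transition state of the exo cyano-bearing carbon at oxygen path and C6 with a charge of -0.20 e.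

Does the charge on O4 go along with the barrier here?

Among the four paths, in every pair that differs in both, the lower barrier in electronic energy above the separated molecules at ωB97M-V/def2-TZVP//B3LYP-D3(BJ)/def2-SVP in the gas phase goes with the more negative charge on O4 at the transition state; in two further pairs the barrier differs though that charge does not.

Now the reaction energies. In rising order of the reaction energy in electronic energy between the separate, relaxed molecules of the two sides at ωB97M-V/def2-TZVP//B3LYP-D3(BJ)/def2-SVP in the gas phase: the endo cyano-bearing carbon at carbon path, -35.8 kcal/mol, and the exo cyano-bearing carbon at carbon path, -35.8 kcal/mol, about the same; the endo cyano-bearing carbon at oxygen path, -25.6 kcal/mol, and the exo cyano-bearing carbon at oxygen path, -25.6 kcal/mol, about the same.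

Does the reaction energy go along with the barrier here?

Among the four paths, in every pair that differs in both, the lower barrier in electronic energy above the separated molecules at ωB97M-V/def2-TZVP//B3LYP-D3(BJ)/def2-SVP in the gas phase goes with the lower reaction energy between the separate, relaxed molecules of the two sides; in two further pairs the barrier differs though the reaction energy does not.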